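`C=C[N:7]=[N+:9]=[N-:6].CC(=O)OCC[C:4]#[CH:2]>>C=C[n:7]1[n:9][n:6][c:4](CCOC(C)=O)[cH:2]1`

`C=C[N:7]=[N+:9]=[N-:6].CCCC[C:4]#[CH:2]>>C=C[n:7]1[n:9][n:6][c:4](CCCC)[cH:2]1`

The two reactions drawn here belong to one class: read from left to right, each is a 1,3-dipolar cycloaddition of an azide to an alkyne.

The acetoxymethyl member and the propyl member share one azide, vinyl azide, in which a vinyl group stands on N7, N9 is the central nitrogen of the azide chain and N6 is its terminal nitrogen. The partner in each member is a terminal alkyne: C2 carries a hydrogen atom, and C4 carries a methylene carbon. In both reactions, two bonds form, N7-C2 and N6-C4. No bond breaks as drawn: N7, N9 and N6 remain a connected chain, and C2 and C4 remain bonded to each other. The one group that is changed stands on that methylene carbon, so it is attached one carbon away from C4, an atom that gains a bond. None of its own atoms gains or loses a bond. In the acetoxymethyl member, this group is a further methylene carbon bearing the oxygen of an acetate ester; in the propyl member, it is an unbranched chain of three carbons. Each product contains a five-membered triazole ring of three nitrogen atoms and two carbon atoms. In that ring, N7 keeps the vinyl group, C2 keeps its hydrogen atom and C4 keeps the side chain.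

Gaps of 1.0 kcal/mol or less are left uncalled; the numbers compared are electronic energies in the gas phase; no structure is optimised anew for either level: the geometries are those of B3LYP-D3(BJ)/def2-SVP; either member's barrier starts from the separated molecules.

The acetoxymethyl member's barrier stands at 21.0 kcal/mol and the propyl member's at 19.3 kcal/mol at B3LYP/def2-SVP, a gap of 1.7 kcal/mol with the propyl member as the lower.

The barriers at B3LYP-D3(BJ)/def2-SVP are 14.2 kcal/mol for the acetoxymethyl member and 14.6 kcal/mol for the propyl member; at 0.4 kcal/mol apart the two are too close to call.

The acetoxymethyl member's barrier moves by -6.8 kcal/mol from B3LYP/def2-SVP to B3LYP-D3(BJ)/def2-SVP, the propyl member's by -4.7 kcal/mol; taken as the propyl member's barrier less the acetoxymethyl member's, the gap is -1.7 kcal/mol at B3LYP/def2-SVP and +0.4 kcal/mol at B3LYP-D3(BJ)/def2-SVP, a move of 2.1 kcal/mol.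

With 420 pairs of 327 reactions of this class counted, a barrier's move has a median size of 6.4 kcal/mol, a gap's move one of 0.6 kcal/mol, and eight of ten gaps move by no more than 1.4 kcal/mol; where the gap is called at B3LYP/def2-SVP, in 213 pairs, the order holds at B3LYP-D3(BJ)/def2-SVP in 163, turns in 7 and is too close to call in 43; this pair is one of those counted.

If a further pair of this class is in question, the estimate of the gap at B3LYP-D3(BJ)/def2-SVP is the gap at B3LYP/def2-SVP, to within 1.4 kcal/mol in eight cases of ten; a barrier by itself moves by 6.4 kcal/mol in the median, at least twice as far as a gap (0.6 kcal/mol); the 1.4 kcal/mol comes from the spread of the gaps' moves and says nothing of the error of either level.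

The gap of this pair moves by 2.1 kcal/mol, which lies beyond the 1.4 kcal/mol that covers eight cases of ten; the propyl member has the lower barrier at B3LYP/def2-SVP; at B3LYP-D3(BJ)/def2-SVP the two are too close to call.

How often such an estimate holds was counted on some computed cases of the class; for further cases it may hold less often.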